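What sits on the gold here, and what happens once the amide oxygen reaches the alkyne? Here is the step.

`[Au+:9]<-1(<-[P:2](C)(C)C)<-[C:5](#[CH:3]1)C[NH:7][C:1]([C@]1([OH:6])C=C[C@H]([C@H]([OH:8])C1)OC(/C=C/c1cc(c(cc1)O)O)=O)=[O:4]>>[Au:9](/[CH:3]=[C:5]1\C[NH+:7]=[C:1]([C@]2(C[C@@H]([OH:8])[C@H](OC(=O)/C=C/c3ccc(c(O)c3)O)C=C2)[OH:6])[O:4]1)<-[P:2](C)(C)C`

The ligands on Au9 at the start include trimethylphosphine. Arrows in the drawing mark atoms through which ligands lend electrons to the metal, and arrows from neighbouring carbons stand for one side-on hold. Here that pair is C3 and C5 of a terminal alkyne. The complex is a singly charged cation, computed without a counterion. Both energies and geometries were produced by a neural network potential, OrbMol v2. From C5, a methylene and the amide nitrogen lead to C1, which carries O4. The step is the closure of a five-membered ring by an amide oxygen on a gold-bound alkyne. As the drawing has it, C5-O4 forms, and Au9-C5 breaks.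

The forecaster had the structures, the type of step, the method and a remark on the start, and no number. The forecaster took the trimethylphosphine for a strong, compact donor that left the metal a little less electrophilic and added almost no steric hindrance. With a terminal alkyne, it reasoned, gold would slip easily toward C3 and leave C5 as the electrophilic end. The forecaster judged that the short tether let O4 reach C5 at a somewhat strained but workable angle, and it counted the amide as a good neutral nucleophile, its nitrogen donating more as the cationic ring formed. It expected the cost to lie in turning the amide into a cis-like arrangement and giving up a hydrogen bond from the tertiary hydroxyl to O4, and it judged that the electron-withdrawing hydroxyl carbon slightly weakened the nucleophile. For the end, it pictured a side-on hold exchanged for a strong gold-vinyl sigma bond and a new carbon-oxygen bond, with the charge spread over the protonated ring and some ring strain taking back part of the gain. It placed the saddle point early to middling, with the forming bond still long and gold already slipped.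

OrbMol v2 aims to copy ωB97M-V/def2-TZVPD, and a small network trained at this level on like steps corrected the electronic energies. Take the energies first. The measure is gas-phase electronic energy, from the starting minimum. The step has to clear an 11.9 kcal/mol barrier. One initial conformer stands behind the barrier. On the barrier the forecaster named 11.0 kcal/mol, which is 0.9 kcal/mol too low. The end lies 6.0 kcal/mol below the start, and the second minimum faces 17.9 kcal/mol for the reverse step. The guess for end minus start, -13.0 kcal/mol, ended up 7.0 kcal/mol too low.

Now turn to the forming and breaking bonds. C5-O4 is 2.21 Å at the saddle point and 1.47 Å in the second minimum. For C5-O4 at the saddle the forecast stood at 2.05 Å, 0.16 Å too short. Au9-C5 is 2.32 Å in the first minimum, 2.69 Å at the saddle point and 3.02 Å in the second minimum. The forecast of 2.60 Å for Au9-C5 in the transition state ended up 0.09 Å too short.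

Then follow the gold and the alkyne carbons. Au9-C3 goes from 2.26 Å in the first minimum to 2.13 Å at the transition state and to 2.06 Å in the second minimum. The angle Au9-C3-C5 is 78° in the first minimum, 103° at the transition state and 126° in the second minimum. C3-C5 runs from 1.22 Å through 1.24 Å in the transition structure to 1.31 Å. At the transition state the angle P2-Au9-C3 is 175°, in the second minimum 178°. The amide carbon and its oxygen come next. O4-C1 is 1.23 Å in the first minimum, 1.23 Å at the saddle point and 1.30 Å in the second minimum.

Two contacts finish the picture. H7 sits on the amide nitrogen, and O8 belongs to a hydroxyl on the six-membered carbon ring. The distance H7···O8 is 1.7 Å at all three points. H6 belongs to the hydroxyl on the ring carbon bonded to C1. At the saddle point the contact H6···O4 comes to 2.1 Å; it is 2.0 Å in the first minimum and 2.5 Å in the second minimum.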